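`C[N+:6]([B-:1](F)(F)[CH2:5][C:3](c1c(F)c(F)c(F)c(F)c1F)=[CH2:9])=[CH2:4]>>C[N:6]([B:1](F)F)[CH2:4][CH2:9][C:3](c1c(F)c(F)c(F)c(F)c1F)=[CH2:5]`

`C[N+:6]([B-:1](F)(F)[CH2:5][C:3](c1ccc(F)cc1)=[CH2:9])=[CH2:4]>>C[N:6]([B:1](F)F)[CH2:4][CH2:9][C:3](c1ccc(F)cc1)=[CH2:5]`

Taken from left to right as drawn, each of the two reactions is a transfer of the allyl group from boron to the imine carbon within the adduct of an allylborane with an imine, over a ring of six, giving an aminoborane.

The one change from the pentafluorophenyl member to the 4-fluorophenyl member is the group on C3. In the pentafluorophenyl member, all five free positions of that benzene ring carry fluorine; in the 4-fluorophenyl member, one fluorine stands opposite the bond to C3, with hydrogens on the other four positions. On the left-hand side of each reaction stands one molecule, with N6 joined to B1 and double-bonded to C4. N6 bears a formal positive charge and B1 a formal negative one. B1 carries two fluorines and C5, and C5 is joined to C3, which is double-bonded to the end carbon C9. On the right-hand side stands one neutral molecule: B1 carries the two fluorines and N6, and a chain runs from N6 through C4 and C9 to C3, which has a double bond to the end carbon C5. In both reactions the C9-C4 bond forms and the C5-B1 bond breaks. C3-C5 rises to a double bond, while C9-C3 and N6-C4 each drop to a single bond. On both sides the changed group sits directly on C3, an atom whose bonds change, and its fluorines lie further off, on the ring.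

A difference of 1.0 kcal/mol or less is too close to call; above that, the lower reaction energy is the more negative or less positive one; gas phase and electronic energy are common to the four reaction energies; structures are not part of the comparison: reactants and products are those optimised at B3LYP-D3(BJ)/def2-SVP for both levels; right-hand side less left-hand side, taken between the reactant and the product, each at its lowest located minimum: that is either member's reaction energy. The pentafluorophenyl member's reaction energy at B3LYP-D3(BJ)/def2-SVP amounts to -23.8 kcal/mol, the 4-fluorophenyl member's to -23.7 kcal/mol: a difference of 0.1 kcal/mol, too close to call. Taken at ωB97M-V/def2-TZVP, the reaction energy is -23.2 kcal/mol in the pentafluorophenyl member's case and -25.3 kcal/mol in the 4-fluorophenyl member's: the 4-fluorophenyl member is lower in reaction energy by 2.1 kcal/mol. Subtracting the pentafluorophenyl member's reaction energy from the 4-fluorophenyl member's gives the energy of a formal exchange: the 4-fluorophenyl member's reaction forwards, the pentafluorophenyl member's backwards. On going from B3LYP-D3(BJ)/def2-SVP to ωB97M-V/def2-TZVP the reaction energy of the pentafluorophenyl member shifts by +0.6 kcal/mol, the one of the 4-fluorophenyl member by -1.6 kcal/mol; the difference between the two changes by 2.2 kcal/mol, from +0.1 kcal/mol to -2.1 kcal/mol. In this class, where 182 pairs of 134 reactions are counted, a pair's difference changes by a median of 0.6 kcal/mol, against 0.6 kcal/mol for a reaction energy alone, both as sizes; in eight pairs out of ten the change is 1.0 kcal/mol or less; ranking is possible at B3LYP-D3(BJ)/def2-SVP for 102 pairs: at ωB97M-V/def2-TZVP the ranking comes out the same in 89, opposite in none, too close to call in 13; the pairs counted for the class include this pair. Given a further pair from this class, take the difference at ωB97M-V/def2-TZVP to be its value at B3LYP-D3(BJ)/def2-SVP: within 1.0 kcal/mol of that value eight times out of ten; of the 102 ranked pairs the ranking survives in 89; in this class one reaction energy alone shifts no more than a difference changes: 0.6 kcal/mol against 0.6 kcal/mol in the median; the counts compare one setting with the other and give no verdict on either level. This pair: a change of 2.2 kcal/mol in the difference, outside the 1.0 kcal/mol that covers eight pairs in ten; the call is too close at B3LYP-D3(BJ)/def2-SVP; at ωB97M-V/def2-TZVP the lower reaction energy belongs to the 4-fluorophenyl member.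

How often such an estimate holds was counted on some computed cases of the class; for further cases it may hold less often.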